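Two molecules meet, `CC/[CH:6]=[N+:4](\C)[CH2-:3]` and `CO[C:5]#[C:7]C`, and they can join in two ways. In the nitrogen-bearing molecule, N4 carries a formal positive charge and the methylene end C3, bonded to N4, carries a formal negative charge. C6 is joined to N4 by a double bond and bears an ethyl group, and N4 also bears a methyl group. In the other molecule, C5 and C7 share a triple bond: C5 bears the methoxy group and C7 a methyl group.

Each of the two ends, C3 and C6, must take one carbon of that triple bond, and the fork lies in which end takes which. Along the path named methoxy-bearing carbon at unsubstituted carbon, C3-C5 and C6-C7 form, and the ring closes to `CC[C@@H:6]1[C:7](C)=[C:5](OC)[CH2:3][N:4]1C`. Along the path named methoxy-bearing carbon at substituted carbon, C6-C5 and C3-C7 form, and the ring closes to `CC[C@H:6]1[C:5](OC)=[C:7](C)[CH2:3][N:4]1C`. The names refer to the partner of C5: the methylene end C3 in the one case, the ethyl-bearing C6 in the other.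

What do the two paths share? Each product is a ring of five atoms holding N4, C3, C6, C5 and C7. Two bonds form on each path. C6-N4 drops to a single bond, and the triple bond between C5 and C7 becomes a double bond. The two rings differ in the places of the methoxy and methyl groups. How far have the new bonds come at each transition state, where does each transition state lie in energy, and can the two paths be told apart?

Take the path that joins C5 to the methylene end. Which of its two new bonds is the shorter at the transition state, where the reacting atoms form a ring of five atoms? In the optimised structure, C6-C7 at the transition state of the methoxy-bearing carbon at unsubstituted carbon path, 2.80 Å, is longer than C3-C5, 2.51 Å. How far has each bond changed? Bond orders are Wiberg bond orders in the IAO basis, at B3LYP-D3(BJ)/def2-SVP. On that measure, C3-C5 stands at 15% of its change in bond order at the transition state of the methoxy-bearing carbon at unsubstituted carbon path, and C6-C7 stands at 11% of its change in bond order.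

Now the path that joins C5 to the ethyl-bearing C6, with the methylene end going to C7. Its transition state again has a ring of five reacting atoms. What are the distances across that ring? Here, C6-C5 at the transition state of the methoxy-bearing carbon at substituted carbon path, 2.52 Å, is shorter than C3-C7, 2.74 Å. The bond orders of this structure come next: C6-C5 stands at 14% of its change in bond order at the transition state of the methoxy-bearing carbon at substituted carbon path, and C3-C7 stands at 12% of its change in bond order. Set side by side, C6-C5 and C3-C7 are about equally far along at the transition state of the methoxy-bearing carbon at substituted carbon path.

Where do the two transition states lie in energy? Both paths start from the same two molecules. Unless the sentence names something else, read every energy as electronic energy at ωB97M-V/def2-TZVP on geometries from B3LYP-D3(BJ)/def2-SVP in the gas phase and every barrier as measured from the separated molecules. For the two paths, the calculation finds that the barrier in electronic energy above the separated molecules at ωB97M-V/def2-TZVP//B3LYP-D3(BJ)/def2-SVP in the gas phase on the methoxy-bearing carbon at substituted carbon path, -1.0 kcal/mol, and that on the methoxy-bearing carbon at unsubstituted carbon path, -0.9 kcal/mol, are about the same.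

What separates these two barriers? In figures, the barrier in electronic energy above the separated molecules at ωB97M-V/def2-TZVP//B3LYP-D3(BJ)/def2-SVP in the gas phase of the methoxy-bearing carbon at unsubstituted carbon path and that of the methoxy-bearing carbon at substituted carbon path lie 0.1 kcal/mol apart, which counts as about the same. On the question of the fork, the methoxy-bearing carbon at substituted carbon path and the methoxy-bearing carbon at unsubstituted carbon path lie too close to name a winner.

Where does each transition state stand along its own path? The transition state is early in both paths.

And what of the two rings at the far end of the paths? For these products, the reaction energy in electronic energy between the separate, relaxed molecules of the two sides at ωB97M-V/def2-TZVP//B3LYP-D3(BJ)/def2-SVP in the gas phase on the methoxy-bearing carbon at unsubstituted carbon path, -98.8 kcal/mol, is higher than that on the methoxy-bearing carbon at substituted carbon path, -99.9 kcal/mol.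

In a last look at the two transition states, the barrier in electronic energy above the separated molecules at B3LYP-D3(BJ)/def2-SVP in the gas phase on the methoxy-bearing carbon at substituted carbon path, -3.0 kcal/mol, and that on the methoxy-bearing carbon at unsubstituted carbon path, -2.5 kcal/mol, are about the same.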